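I start at the reactant end of the path, with two separate molecules and every bond as drawn: `COC(=O)C[N+:9](=[CH2:3])[O-:2].c1cc(C[C:8]#[CH:1])co1>>COC(=O)C[N:9]1[CH2:3][CH:1]=[C:8](Cc2ccoc2)[O:2]1`. As drawn, from left to right, this step is a 1,3-dipolar cycloaddition of a nitrone to an alkyne.

I read the left molecule. N9 carries a formal plus charge and O2 a formal minus charge. O2 is joined to N9 by a single bond. C3 is a methylene end, double-bonded to N9. The third substituent on N9 is a methylene group that leads to a methyl ester.

Now the right molecule. C1 is the terminal alkyne carbon and keeps its one hydrogen. C8 is the inner alkyne carbon. It carries a methylene link to a furan ring. The furan ring appears unchanged in the product, and so does the ester group. I leave both aside.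

Then I compare the two sides. C3-C1 forms. O2-C8 forms. That makes two new bonds. C3-N9 is double on the left and single on the right. C1-C8 is triple on the left and double on the right. The new ring runs from N9 to C3, C1, C8, O2 and back to N9. The formal charges on N9 and O2 are gone on the right. So the oxygen end is joined to the inner alkyne carbon, and the methylene end to the terminal one. That is all the drawing tells me.

Now the calculation takes over, and I fix its terms. Unless something else is named, barriers are counted from the complex of the two partners and given in electronic energy, in the gas phase, at B3LYP-D3(BJ)/def2-SVP. For the bonds, by bond order is meant the Wiberg bond order in the IAO basis, by charge the IAO charge.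

I watch C3 against C1, and O2 against C8. 4% into the stretch of the path in which the bonds change, the electronic energy at B3LYP-D3(BJ)/def2-SVP in the gas phase stands at 6.7 kcal/mol above the complex of the two partners; C3-C1 is 2.61 Å long (bond order 0.07), O2-C8 is 2.54 Å long (0.06).

Where does the transition state lie? The transition state comes at 37% of the stretch of the path in which the bonds change. Is that early or late? Early or late is judged here by the bond orders: on average the two forming bonds have come 30% of their way at the transition state (early under 40%, late over 60%), which makes it early; the place on the way, in per cent of the stretch, is a second measure. How high is it? The computed climb comes to a barrier of 14.4 kcal/mol at B3LYP-D3(BJ)/def2-SVP in the gas phase, in electronic energy, above the complex of the two partners. Beside that stands a barrier of 17.7 kcal/mol at ωB97M-V/def2-TZVP//B3LYP-D3(BJ)/def2-SVP in the gas phase, in electronic energy, above the complex of the two partners. Along the path the bonds change in one stage.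

I turn again to C3-C1 and O2-C8. 96% into the stretch of the path in which the bonds change, the electronic energy at B3LYP-D3(BJ)/def2-SVP in the gas phase stands at 36.0 kcal/mol below the complex of the two partners; C3-C1 is 1.55 Å long (bond order 0.98), O2-C8 is 1.51 Å long (0.92). From the point at 96% of that stretch the energy has 9.6 kcal/mol yet to fall to the minimum at the product end of the path. The calculation gives a -45.6 kcal/mol reaction energy at B3LYP-D3(BJ)/def2-SVP in the gas phase, in electronic energy, between the minima at the two ends of the path.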